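The bonds to be made and broken in `O=[S@:1](C1CCC1)[O:9][CH2:8][C:7](Cl)=[CH2:5]>>O=[S:1](C1CCC1)([CH2:5][C:7](Cl)=[CH2:8])=[O:9]` are C5-S1, which forms, and C8-O9, which breaks. The step drawn here, read from left to right, is a [2,3] rearrangement of an allyl sulfinate to an allyl sulfone.

In the reactant, S1 carries a four-membered carbon ring, a doubly bonded oxygen and O9. O9 is joined to the methylene carbon C8, and C8 to C7, which bears the chlorine and the double bond to the terminal methylene C5. The chlorine therefore stands on a carbon that has neither a forming nor a breaking bond. In the product, C7-C8 rises to a double bond, C5-C7 drops to a single bond and O9-S1 rises to a double bond.

Does the path pass through an intermediate? The path runs in one stage. Its saddle point has a single imaginary frequency of 347i cm-1, and there the reacting atoms form a ring of five atoms. What are the distances across that ring? The optimised structure has 2.51 Å for C5-S1 and 2.02 Å for C8-O9 at the transition state. The breaking bond starts from C8-O9 at 1.42 Å at the reactant end of the path, and the forming bond ends at C5-S1 at 1.85 Å at the product end of the path.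

The bond orders are of Wiberg's kind, in the IAO basis and the charges are IAO charges, at B3LYP-D3(BJ)/def2-SVP. Which of the two bonds has come further? C8-O9 has made 60% of its change in bond order at the transition state, while C5-S1 has made 32% of its change in bond order. Along the path C5-S1 lags behind C8-O9. What has happened meanwhile in the three-carbon unit? Its two carbon-carbon links show a bond order of 1.39 for C7-C8 at the transition state and a bond order of 1.48 for C5-C7. Where does the saddle point lie between reactant and product? On average the two forming and breaking bonds stand at 46% of their change in bond order, and the transition state is central.

Which atoms take up charge as the carbon-oxygen bond stretches? The path begins with O9 with a charge of -0.56 e at the reactant end of the path, and the saddle point has O9 with a charge of -0.73 e at the transition state. For sulfur, the corresponding pair is S1 with a charge of 1.21 e at the reactant end of the path and S1 with a charge of 1.42 e at the transition state.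

How high is the climb, and where does the step end? Unless something else is named, an energy here is an electronic energy at ωB97X-D/def2-TZVP on geometries from B3LYP-D3(BJ)/def2-SVP in the gas phase and a barrier is counted from the reactant at its lowest located minimum. The climb comes out as a 35.5 kcal/mol barrier at ωB97X-D/def2-TZVP//B3LYP-D3(BJ)/def2-SVP in the gas phase, in electronic energy, above the reactant at its lowest located minimum. The step closes with a -14.4 kcal/mol reaction energy at ωB97X-D/def2-TZVP//B3LYP-D3(BJ)/def2-SVP in the gas phase, in electronic energy, between the reactant and the product, each at its lowest located minimum.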